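I start with the drawing. `CCC[N:6]1CCC[C@H](Nc2ccc3[nH]ncc3c2)C1.C[CH2:4][Br:3]>>CCC[N@+:6]1([CH2:4]C)CCC[C@H](Nc2ccc3[nH]ncc3c2)C1.[Br-:3]`

I read the nitrogen side. N6 sits in the saturated ring of the substrate. That ring has six atoms, five carbons and one nitrogen. N6 carries a propyl chain and is bonded to two ring carbons, so it holds three carbon groups. One ring carbon bears a secondary amine nitrogen, and that nitrogen links the ring to an indazole unit. Now the other side. C4 is the methylene carbon of the bromoethane. It carries a methyl group, two hydrogens and Br3.

Next I read the right-hand side. N6 has four carbon groups and a positive formal charge. Br3 stands alone as bromide. So N6-C4 forms and C4-Br3 breaks. Both changing bonds meet at C4.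

As drawn, the step is a displacement of halide from an alkyl halide by a tertiary amine.

I fix my questions now. How long are the two bonds at the transition state? How much bond does each one keep or have there? How straight is the line through the three reacting atoms? Which partner gives up charge? How high is the barrier?

Lengths come first. In the reactant, the bromoethane has C4-Br3 measuring 1.95 Å at the path's reactant end. The computed saddle point shows N6-C4 measuring 2.02 Å and C4-Br3 at 2.51 Å at the transition state. In the product, I find N6-C4 at 1.52 Å in the path's last minimum.

Distances alone leave the bonding open, so I turn to bond orders and charges: Wiberg bond orders and charges were taken from GFN2-xTB. The saddle point has an N6-C4 bond order of 0.33 at the saddle and a C4-Br3 bond order of 0.54.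

I check the geometry at C4 and note N6-C4-Br3 at 159° in the transition structure.

Now the charge question. In the calculation, the substrate has given up charge at the saddle point, and the bromoethane has taken up charge at the saddle point.

One question remains, the height.

Both geometries and energies were obtained with OrbMol v2, a neural network potential.

For that height, the zero is the complex of both partners, in gas-phase free energy (Grimme's treatment of low modes, 1 atm and 298 K), except where stated.

The calculation gives this step a barrier of 30.3 kcal/mol. The path was followed from one initial conformer. The potential was built to copy ωB97M-V/def2-TZVPD.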